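`[H]/[N:6]=[CH:3]/[C:9](C)(C)[CH:7]1[NH:11][CH:10]1[NH2:2]`

Three bonds have to break here and one has to be made. H2-N2 breaks, C10-N11 breaks and C9-C7 breaks, while N6-H2 forms. The starting material is `[H]/[N:6]=[CH:3]/[C:9](C)(C)[CH:7]1[NH:11][CH:10]1[NH2:2]`. It carries a three-membered ring of C7, N11 and C10, with an amino group, N2, on C10. The quaternary carbon C9 holds two methyl groups and links C7 to the imine carbon C3, which is double-bonded to N6.

Reading the drawing forward: H2 leaves the amino nitrogen N2 and ends up on the imine nitrogen N6. C10-N2 rises to a double bond. Inside the small ring, C7-N11 rises to a double bond, and the ring is gone. On the other side of the cut, C9-C3 rises to a double bond and N6-C3 drops to a single bond. Two molecules come out: the diimine `[H]/[N:2]=[CH:10]/[CH:7]=[N:11]\[H]` and the enamine `C[C:9](C)=[CH:3][NH2:6]`. At the saddle point the reacting atoms form a ring of eight atoms.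

All of this is packed into a single step, and the practical question is what it costs. How high is the barrier? Is anything won or lost in energy between the two ends of the path? And how much does the answer depend on the level chosen for the energies?

A word on conventions comes before any energy: the level is B3LYP-D3(BJ)/def2-SVP in the gas phase and the energies are given in electronic energy, unless something else is named; a barrier is counted from the minimum at the reactant end of the path. For the climb to the saddle point the calculation finds a barrier of 41.4 kcal/mol in electronic energy above the minimum at the reactant end of the path at B3LYP-D3(BJ)/def2-SVP in the gas phase. Across the step it gives a reaction energy in electronic energy between the minima at the two ends of the path at B3LYP-D3(BJ)/def2-SVP in the gas phase that comes to -0.5 kcal/mol.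

What comes out when the energies of these optimised structures are worked out anew in a different way? A first recalculation yields a barrier of 42.5 kcal/mol in electronic energy above the minimum at the reactant end of the path at B3LYP/def2-SVP//B3LYP-D3(BJ)/def2-SVP in the gas phase. Set against the starting value, going from B3LYP-D3(BJ)/def2-SVP to B3LYP/def2-SVP//B3LYP-D3(BJ)/def2-SVP, in electronic energy in the gas phase, raises the barrier, counted from the minimum at the reactant end of the path, by 1.1 kcal/mol. Between the end points, the computed result is a reaction energy in electronic energy between the minima at the two ends of the path at B3LYP/def2-SVP//B3LYP-D3(BJ)/def2-SVP in the gas phase that comes to -0.8 kcal/mol.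

And what does the second recalculation say? Its result for the climb is a barrier of 51.1 kcal/mol in electronic energy above the minimum at the reactant end of the path at M06-2X/def2-TZVP//B3LYP-D3(BJ)/def2-SVP in the gas phase. In this case, going from B3LYP-D3(BJ)/def2-SVP to M06-2X/def2-TZVP//B3LYP-D3(BJ)/def2-SVP, in electronic energy in the gas phase, raises the barrier, counted from the minimum at the reactant end of the path, by 9.7 kcal/mol. For the two ends of the path it returns a reaction energy in electronic energy between the minima at the two ends of the path at M06-2X/def2-TZVP//B3LYP-D3(BJ)/def2-SVP in the gas phase that comes to 4.9 kcal/mol.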